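`CC(=O)O/[CH:4]=[CH:9]/[CH:1]=[CH2:2].O=C[C:5](F)=[CH2:3]`

Each of the four dienes ends in a methylene group at C2 and carries its variable group on C4, the other terminus of the four-carbon chain C2, C1, C9, C4. The dienophile in every case is `[CH2:3]=[C:5](F)C=O`, in which C5 bears a fluorine atom and a formyl group while C3 is an unsubstituted methylene end. The acetoxy case, as drawn, is `CC(=O)O/[CH:4]=[CH:9]/[CH:1]=[CH2:2].O=C[C:5](F)=[CH2:3]>>CC(=O)O[C@H:4]1[CH:9]=[CH:1][CH2:2][C@:5](F)(C=O)[CH2:3]1`. Two bonds form, C2-C5 and C4-C3, and the reacting atoms make a ring of six atoms at the transition state. In the drawn product, C1-C9 rises to a double bond. C2-C1 and C9-C4 each drop to a single bond, and C5-C3 drops to a single bond as well.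

What differs sits directly on C4, the diene carbon that joins C3, and the atom bound to C4 sorts the members into two groups. In `C=C/C=C/OC(C)=O` that atom is the oxygen of the acetoxy group. In the other three it is carbon: a ring carbon of the cyclopropyl group in `C=C/C=C/C1CC1`, the methylene carbon of the methoxymethyl group in `C=C/C=C/COC`, with the ether oxygen one atom beyond it, and a ring carbon of the furan in `C=C/C=C/c1ccco1`, bonded to the ring oxygen. The furan carbon is itself doubly bonded within its ring, while the cyclopropyl and methoxymethyl carbons carry single bonds alone.

From the structures one would expect the dienophile to be strongly electron-poor, and the forecaster reasoned that the barrier should fall as the diene became a better donor at its termini. The forecaster judged that an oxygen directly on C4 would be the strongest donor of the set and that the acetoxy member would have the lowest barrier. The furan ring should donate well through conjugation, but some of the conjugation in the starting diene would have to be given up at the transition state; the forecaster expected that the 2-furyl member would come second. The cyclopropyl group should donate mildly through its bent bonds, and the forecaster thought that it would come third. The forecaster reasoned that the methoxymethyl group would act as an alkyl group with an oxygen pulling slightly by induction, and that it would give the highest barrier.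

For the energies that follow, the level is ωB97M-V/def2-TZVP//B3LYP-D3(BJ)/def2-SVP in the gas phase, the energies are given in electronic energy and a barrier is counted from the separated molecules, unless something else is named. Concerning the sequence of the four barriers, the blind forecast that the barriers would rise in the order the acetoxy member, the 2-furyl member, the cyclopropyl member and the methoxymethyl member does not hold: in rising order of the barrier in electronic energy above the separated molecules at ωB97M-V/def2-TZVP//B3LYP-D3(BJ)/def2-SVP in the gas phase: the methoxymethyl member, 16.3 kcal/mol, and the acetoxy member, 16.9 kcal/mol, and the cyclopropyl member, 17.3 kcal/mol, about the same; the 2-furyl member, 18.6 kcal/mol. The four members span a range of 2.3 kcal/mol between the lowest and the highest value of the barrier in electronic energy above the separated molecules at ωB97M-V/def2-TZVP//B3LYP-D3(BJ)/def2-SVP in the gas phase in the series. A second energy measure for the same transition states gives a range of 4.4 kcal/mol between the lowest and the highest value of the barrier in electronic energy above the separated molecules at B3LYP-D3(BJ)/def2-SVP in the gas phase in the series.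

Does the reaction energy go along with the barrier? Closing the ring with the oxygen on C4 comes with a reaction energy of -47.6 kcal/mol in electronic energy between the separate, relaxed molecules of the two sides at ωB97M-V/def2-TZVP//B3LYP-D3(BJ)/def2-SVP in the gas phase for the acetoxy member. With the three-membered ring on C4, the calculation arrives at a reaction energy of -46.9 kcal/mol in electronic energy between the separate, relaxed molecules of the two sides at ωB97M-V/def2-TZVP//B3LYP-D3(BJ)/def2-SVP in the gas phase for the cyclopropyl member. The ether side chain on C4 goes with a reaction energy of -48.2 kcal/mol in electronic energy between the separate, relaxed molecules of the two sides at ωB97M-V/def2-TZVP//B3LYP-D3(BJ)/def2-SVP in the gas phase for the methoxymethyl member. The five-membered ring on C4 brings a reaction energy of -43.4 kcal/mol in electronic energy between the separate, relaxed molecules of the two sides at ωB97M-V/def2-TZVP//B3LYP-D3(BJ)/def2-SVP in the gas phase for the 2-furyl member.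

Bond orders supply the next measure: the bond orders are of Wiberg's kind, in the IAO basis, at B3LYP-D3(BJ)/def2-SVP. The transition state is early in all four members. Take the oxygen-bound group on C4. C2-C5 has covered 26% of the way to its product bond order at the transition state of the acetoxy member, and C4-C3 has covered 43% of the way to its product bond order. Two of the carbon-bound groups can be read next. C2-C5 has covered 26% of the way to its product bond order at the transition state of the cyclopropyl member, and C4-C3 has covered 44% of the way to its product bond order. At the transition state of the methoxymethyl member, C4-C3 is further along than C2-C5. C2-C5 has covered 23% of the way to its product bond order at the transition state of the methoxymethyl member, and C4-C3 has covered 46% of the way to its product bond order. The furan-bearing diene remains. C2-C5 has covered 31% of the way to its product bond order at the transition state of the 2-furyl member, and C4-C3 has covered 42% of the way to its product bond order. The two forming bonds have made 36% of their change in bond order on average.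

How evenly do the two new bonds change across the four members? In rising order of the synchronicity at the transition state: the methoxymethyl member, 0.67; the cyclopropyl member, 0.74, and the acetoxy member, 0.75, about the same; the 2-furyl member, 0.84.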